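Take the forecaster's seat for this case. You see the structures, the bonds that change, the level and the medium, and you see none of the calculated numbers. Here is the drawn step: `O=C1N[C@@H](c2cn(Cc3ccc(Cl)cc3)cn2)N[c:9]2c1cc[cH:6][cH:1]2.[CH3:2]>>O=C1N[C@@H](c2cn(Cc3ccc(Cl)cc3)cn2)N[C:9]2C1=CC=[CH:6][C@@H:1]2[CH3:2]`

The drawing shows an addition of a small carbon radical to a carbon of a six-membered aromatic ring.

What can you read off the drawing? On the left stand the substrate and the methyl radical, whose carbon is C2. C1 is a ring carbon with one hydrogen, and its ring neighbours are C9 and C6. C9 carries a ring nitrogen. On the right, C1-C2 is a new bond, C1 keeps its hydrogen, and C9 is drawn as the radical centre. C9-C1 and C1-C6 each drop to a single bond.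

So how would you reason from there? The forecaster reasoned that C1 would turn from planar to tetrahedral and that the ring would give up its aromatic stabilisation. It expected the new carbon-carbon bond to more than repay that loss. The step should therefore be clearly exothermic. It also expected a real barrier, because the stabilisation should start to go before the new bond has gained much strength. The forecaster judged that polar effects would be small. The forecaster reasoned that attack at C1 would put spin on C9. That spin should spread onto the neighbouring nitrogen lone pair and give some help at the transition state. The forecaster expected a barrier slightly below that of benzene. Because the step should be exothermic, it expected an early transition state with a long forming C1-C2 bond.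

Now for the calculation. The zero is the separated molecules, the scale gas-phase electronic energy, unless said otherwise. OrbMol v2, a neural network potential, gave the geometries and energies.

How high is the climb? The step faces a 7.3 kcal/mol barrier. On that height, the blind forecast of 7.5 kcal/mol for the barrier lies 0.2 kcal/mol over the calculated value. Only one starting conformer was followed.

And how do the two sides compare? The calculation arrives at a reaction energy of -19.2 kcal/mol, between the separate, relaxed molecules of the two sides.

What about the ring bonds at C1? You can read a C9-C1 distance of 1.39 Å at the reactant end of the path and a C1-C6 distance of 1.38 Å at the reactant end of the path. Next come a C9-C1 distance of 1.42 Å at the transition state and a C1-C6 distance of 1.41 Å at the transition state. Then you meet a C9-C1 distance of 1.50 Å at the product end of the path and a C1-C6 distance of 1.50 Å at the product end of the path.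

And the new bond? The optimised structure has a C1-C2 distance of 1.55 Å at the product end of the path. Set beside it stands a C1-C2 distance of 2.19 Å at the transition state. The forecast of 2.30 Å for C1-C2 is 0.11 Å longer than the calculated value. The potential was trained to reproduce ωB97M-V/def2-TZVPD results. The numbers include one correction fitted to DFT on like steps: the energy of the separated reactants was raised by four tenths of a kcal/mol.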